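`CC(=O)[N-:3]/[N+:8](C)=[N:2]/C.C1C[CH:9]=[CH:1]O1`

What does it do to the barrier of this cycloaddition if the acetyl group on N3 of the dipole is replaced by a methoxycarbonyl group?

Start with what the drawing shows. The acetyl member is `CC(=O)[N-:3]/[N+:8](C)=[N:2]/C.C1C[CH:9]=[CH:1]O1>>CC(=O)[N:3]1[N:8](C)[N:2](C)[C@H:1]2OCC[C@@H:9]12`. In the dipole, N3 carries the formal negative charge and the acetyl group, N8 in the middle carries the formal positive charge and a methyl group, and N2 at the far end carries a methyl group. The alkene `[CH:9]1=[CH:1]OCC1` has its double bond in a ring, with C1 bonded to the ring oxygen and C9 bonded to a ring methylene. N2-C1 and N3-C9 form as two new bonds, while N2-N8 and C1-C9 each drops to a single bond.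

The other member has the dipole `C/[N:2]=[N+:8](\C)[N-:3]C(=O)OC`, with a methoxy oxygen on the carbonyl carbon where the acetyl group has its methyl. The alkene stays as it was. So the change sits on a group attached to N3, an atom that gains a bond.

Before any numbers, here is what a blind forecaster expected from these structures. The forecaster reasoned that the filled orbital of the alkene would donate into the empty orbital of the dipole. It reasoned that anything pulling electron density from N3 would lower that empty orbital and speed the reaction. The forecaster judged that the acetyl group would withdraw strongly. It expected the alkoxy oxygen of the methoxycarbonyl group to push electrons back into the carbonyl and leave the empty orbital somewhat higher. The forecaster concluded that the acetyl member would have the lower barrier, and it guessed a size for the gap between the two.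

Energies are given in electronic energy at ωB97M-V/def2-TZVP//B3LYP-D3(BJ)/def2-SVP in the gas phase and a barrier is counted from the separated molecules, unless something else is named. On the order of the two barriers, the blind forecast that the acetyl member would have the lower barrier does not hold: the barrier in electronic energy above the separated molecules at ωB97M-V/def2-TZVP//B3LYP-D3(BJ)/def2-SVP in the gas phase for the acetyl member, 15.2 kcal/mol, is higher than that for the methoxycarbonyl member, 13.4 kcal/mol. The blind forecast of 1.2 kcal/mol for the gap by which the acetyl member would lie below the other, both barriers taken in electronic energy above the separated molecules at ωB97M-V/def2-TZVP//B3LYP-D3(BJ)/def2-SVP in the gas phase, came out 3.0 kcal/mol too large. In the calculation, the barrier in electronic energy above the separated molecules at ωB97M-V/def2-TZVP//B3LYP-D3(BJ)/def2-SVP in the gas phase of the methoxycarbonyl member lies 1.8 kcal/mol below that of the acetyl member.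

Now look at each member's transition state, both endo in shape. The changed group sits on N3. The bond to ask about now is N3-C9, with the charges on the reacting atoms beside it. By bond order is meant the Wiberg bond order in the IAO basis, by charge the IAO charge, at B3LYP-D3(BJ)/def2-SVP. The two members are about the same in the N3-C9 distance, the charge on N2, the charge on N3, the charge on C1 and the charge on C9, all at the transition state.

Turn next to N2-C1, at the far end of the dipole from the changed group. The optimised structures have an N2-C1 distance of 2.10 Å at the transition state of the acetyl member and an N2-C1 distance of 2.13 Å at the transition state of the methoxycarbonyl member.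

Then set the two new bonds of each member side by side. N2-C1 at the transition state of the acetyl member, 2.10 Å, and N3-C9, 2.13 Å, are about the same, and N2-C1 and N3-C9 are about equally far along at the transition state of the acetyl member. N2-C1 at the transition state of the methoxycarbonyl member, 2.13 Å, and N3-C9, 2.11 Å, are about the same, and at the transition state of the methoxycarbonyl member, N3-C9 and N2-C1 are about equally far along. As for the position on the path, the transition state is early in both members.

The step ends in `CC(=O)N1[C@@H]2CCO[C@@H]2N(C)N1C` for the acetyl member and `COC(=O)N1[C@@H]2CCO[C@@H]2N(C)N1C` for the methoxycarbonyl member. For these two products, the reaction energy in electronic energy between the separate, relaxed molecules of the two sides at ωB97M-V/def2-TZVP//B3LYP-D3(BJ)/def2-SVP in the gas phase for the methoxycarbonyl member, -50.0 kcal/mol, is lower than that for the acetyl member, -47.2 kcal/mol.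

A second pair of barriers closes the answer: the barrier in electronic energy above the separated molecules at B3LYP-D3(BJ)/def2-SVP in the gas phase for the methoxycarbonyl member, 4.0 kcal/mol, is lower than that for the acetyl member, 6.0 kcal/mol.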